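The bonds that have to be made and broken in this step carry their atom labels in the reaction as drawn, `CON(C)[CH2:1][N:5](C)[C:7](=O)O>>CON(C)/[CH:1]=[N:5]/C.O=[CH:7]O`. By its class are meant the steps of two public data sets, computed anew, that share its pattern of bonds formed, broken and changed in order between the same elements.

The reactant `CON(C)[CH2:1][N:5](C)[C:7](=O)O` is an open-chain carbamic acid, and one molecule of it gives two molecules of product. Its nitrogen N5 bears three groups: a methyl group, the methylene carbon C1 and the carboxyl carbon C7. C7 carries a carbonyl oxygen and a hydroxyl group. C1 carries two hydrogens, one of which is H1, and it is bonded to a second nitrogen besides N5, so the methylene carbon stands between two nitrogens. This second nitrogen holds a methyl group and a methoxy group, and none of its bonds is on the list of those that change. The same is true of the bonds from C7 to its two oxygens.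

Two bonds break: C1-H1 and N5-C7. One bond forms: C7-H1. The bond C1-N5, a single bond in the reactant, rises to a double bond. H1 thus passes from one carbon to another, from C1 to C7, and C7 is lost from N5. At the saddle point, C1, H1, C7 and N5 form a ring of four atoms.

The products are `C/[N:5]=[CH:1]/N(C)OC` and `O=[CH:7]O`. In the first, the new double bond joins C1 to N5; C1 now bears one hydrogen and the nitrogen with the methyl and methoxy groups, and N5 bears the methyl group. The second is formic acid, in which C7 now bears the former H1 beside its two oxygens.

On geometries from B3LYP-D3(BJ)/def2-SVP throughout: electronic energies in the gas phase, with barriers from the minimum at the reactant end of the path. The barrier of this step: 80.1 kcal/mol at M06-2X/def2-TZVP; 79.1 kcal/mol at ωB97M-V/def2-TZVP; the move, -1.0 kcal/mol. Over 86 steps of the class, computed alike, that change has a median of -1.1 kcal/mol; its middle eight tenths run from -2.0 kcal/mol to -0.3 kcal/mol: this step lies inside that span. The barrier at M06-2X/def2-TZVP with the class's median added came within 0.9 kcal/mol of the barrier at ωB97M-V/def2-TZVP in eight of ten or more of these steps: allow for as much on a next step of the class. For this step the sum is 79.0 kcal/mol and the barrier at ωB97M-V/def2-TZVP 79.1 kcal/mol: 0.1 kcal/mol apart, within the allowance; taken as it is, the barrier at M06-2X/def2-TZVP misses that at ωB97M-V/def2-TZVP by 1.0 kcal/mol; this step is itself among the 86 steps counted.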